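`N#C[c:3]1[cH:5][cH:7]o[cH:2]1.NC(=O)[CH:1]=[CH2:4]`

Look at the ring of atoms in which the bonds change: C1, C4, C7, C5, C3 and C2, six reacting atoms that close into a ring at the saddle point. Where do they come from? Four of them, C2, C3, C5 and C7, are the carbons of the five-membered oxygen ring in `N#C[c:3]1[cH:5][cH:7]o[cH:2]1`, with the cyano group on C3. The other two, C1 and C4, are the alkene carbons of `NC(=O)[CH:1]=[CH2:4]`, and C1 carries the amide group while C4 is the methylene end.

Now read the product, `N#C[C:3]1=[CH:5][C@@H:7]2O[C@H:2]1[C@H:1](C(N)=O)[CH2:4]2`. C7-C4 forms and C2-C1 forms. C4-C1 drops to a single bond. Inside the old ring, C7-C5 drops to a single bond, C3-C2 drops to a single bond, and C5-C3 rises to a double bond. The oxygen still bridges C2 and C7, so you end with a bicyclic skeleton. The approach that the calculation located is endo, with the acrylamide s-cis.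

You know which bonds change. What you do not yet know is how high the saddle point lies, and how that height reads when the same structures are evaluated at other levels. A convention comes before any energy: what follows is electronic energy at B3LYP-D3(BJ)/def2-SVP in the gas phase wherever nothing else is named, with each barrier counted from the separated molecules. The saddle point and the minima on both sides were optimised at that level, and every other level is a single point on those structures.

How high is the climb at the geometry's own level? The calculation finds a barrier in electronic energy above the separated molecules at B3LYP-D3(BJ)/def2-SVP in the gas phase that comes to 14.8 kcal/mol. And what lies on the far side? The product side comes with a -11.9 kcal/mol reaction energy in electronic energy between the separate, relaxed molecules of the two sides at B3LYP-D3(BJ)/def2-SVP in the gas phase.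

Keep the basis set and take the level whose name lacks the dispersion label. Here you get a barrier in electronic energy above the separated molecules at B3LYP/def2-SVP//B3LYP-D3(BJ)/def2-SVP in the gas phase that comes to 24.2 kcal/mol, along with a -3.1 kcal/mol reaction energy in electronic energy between the separate, relaxed molecules of the two sides at B3LYP/def2-SVP//B3LYP-D3(BJ)/def2-SVP in the gas phase. As for the shift, set against B3LYP-D3(BJ)/def2-SVP, B3LYP/def2-SVP//B3LYP-D3(BJ)/def2-SVP raises the barrier, counted from the separated molecules, by 9.3 kcal/mol, both in electronic energy in the gas phase.

Next, return to the first name and exchange the basis set. What does that give? The computed result is a barrier in electronic energy above the separated molecules at B3LYP-D3(BJ)/6-31G(d)//B3LYP-D3(BJ)/def2-SVP in the gas phase that comes to 14.2 kcal/mol. The reaction side reads as a -14.0 kcal/mol reaction energy in electronic energy between the separate, relaxed molecules of the two sides at B3LYP-D3(BJ)/6-31G(d)//B3LYP-D3(BJ)/def2-SVP in the gas phase. Which way is this shift, and by how much? Set against B3LYP-D3(BJ)/def2-SVP, B3LYP-D3(BJ)/6-31G(d)//B3LYP-D3(BJ)/def2-SVP moves the barrier, counted from the separated molecules, by 0.6 kcal/mol, which counts as about the same, both in electronic energy in the gas phase.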